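The two molecules as drawn are a furan that bears an acetamido group on a ring carbon next to the ring oxygen, and nitrosomethane, a methyl group on a nitrogen-oxygen double bond.

`CC(=O)N[c:5]1o[cH:1][cH:4][cH:2]1.C[N:8]=[O:7]>>CC(=O)N[C@@:5]12O[C@@H:1]([CH:4]=[CH:2]1)[O:7][N:8]2C`

The product is an oxygen-bridged bicycle. Two bonds form, C5-N8 and C1-O7, and the reacting atoms close a ring of six atoms at an exo transition state. In the calculation, at the reactant end of the path the two partners lie side by side in one complex.

In the order reactant end of the path, transition state, product end, the bonds that change have these Wiberg orders (IAO basis, at B3LYP-D3(BJ)/def2-SVP): C5-N8 0.02, 0.56, 0.91; C1-O7 0.02, 0.45, 0.92; C2-C4 1.26, 1.68, 1.91; C5-C2 1.55, 1.13, 0.96; C4-C1 1.63, 1.18, 0.97; N8-O7 1.90, 1.30, 0.94.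

C5 is the furan carbon that carries the acetamido nitrogen, and N8 is the methyl-bearing nitrogen of the nitroso group. In the mode that belongs to the single imaginary frequency of 491i cm-1 at the transition state, C5-N8 has the largest share of the stretching of the two forming bonds: 60%.

Again reactant end, transition state, product end of the path: the labelled atoms' IAO charges, at B3LYP-D3(BJ)/def2-SVP, in e: C5 0.25, 0.32, 0.37; C2 -0.22, -0.16, -0.15; C4 -0.18, -0.13, -0.16; C1 0.01, 0.12, 0.26; N8 0.07, -0.08, -0.13; O7 -0.23, -0.36, -0.33.

N8 and O7 are the two atoms of the nitroso group, joined by a double bond in the drawing of the reactant and by a single bond in that of the product. For this pair the computed charges show that the two largest shifts toward negative charge among the labelled atoms on the way to the transition state are N8's and O7's: 0.15 e and 0.13 e.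

C1 is the unsubstituted furan carbon beside the ring oxygen; in the product it holds two oxygen atoms, the bridge oxygen and O7. On the furan side, the largest shift toward positive charge among the labelled atoms on the way to the transition state is C1's: 0.11 e.

Most of the shift in charge on the labelled atoms is done by the transition state.

Added up over the changing bonds that end at one atom, the Wiberg orders at the reactant end of the path, at the transition state and at the product end come to: N8 (C5-N8 and N8-O7): 1.92, 1.86, 1.85, the same within 0.10 at all three; O7 (C1-O7 and N8-O7): 1.92, 1.75, 1.86, lowest at the transition state; C1 (C1-O7 and C4-C1): 1.65, 1.63, 1.89, at the transition state neither lowest nor highest by as much as 0.10.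

For the addition of the nitroso group across the furan carbons C5 and C1, the calculation gives a barrier of 21.9 kcal/mol in electronic energy above the separated molecules at ωB97M-V/def2-TZVP//B3LYP-D3(BJ)/def2-SVP in the gas phase.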